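Case A first: `CC(C)N1CCC(c2cc3n(-c4c(Cl)cccc4Cl)c(=O)cc[c:5]3[c:7](-[c:4]3[c:2]([Cl:8])ccc[cH:3]3)[cH:1]2)CC1`. Put your finger on the isopropyl group at the far left of the drawing and step onto the nitrogen of the piperidine ring. Cross that ring to the carbon opposite the nitrogen, which joins it to a fused system, a benzene ring sharing an edge with a pyridone. The pyridone nitrogen carries a dichlorophenyl ring, but leave that branch aside. Walk along the benzene ring through C1 to C7, where the chlorophenyl ring hangs from the fused system through C4-C7. Next to the axis of case A, C2 bears a chlorine, C3 bears a hydrogen, C5 belongs to a fused ring and C1 bears a hydrogen. Both energies and geometries were obtained with a neural network potential named OrbMol v2. In the flat form of case A C2 lines up with C1, and C3 with C5. Where C2 of case A passes C1, the nearest approach is Cl8···H1 at 2.26 Å. At the outset the twist about C4-C7 of case A is about 75°, at the top 11°, at the finish about 75°.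

Case B next: `CC(=O)NCCNCc1ccc(NC(=O)c2cc[cH:12][c:15](-[c:11]3[cH:13]ccc4[c:14]3[CH2:16]C[C@@H]4O)[c:10]2Cl)nc1`. This time start at the acetyl end and follow the amide nitrogen along an ethylene chain to an amine nitrogen, then over a methylene carbon onto a pyridine ring. That ring carries a second amide, and the carbonyl carbon of this amide sits on a benzene ring. Go round that ring to C15, which holds the aromatic half of a hydroxyindane through C11-C15. The hydroxyl group sits on the saturated ring of the indane, at the end away from C14. Of the four atoms beside the axis of case B, C14 belongs to a fused ring, C13 bears a hydrogen, C10 bears a chlorine and C12 bears a hydrogen. Going through the plane brings C14 of case B past C12 and C13 past C10. At the top, where C14 of case B meets C12, H16···H12 is down to 1.83 Å. At the outset the twist of one ring against the other of case B is about 70°, at the top 3°, at the finish about 75°.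

Case C last: `Fc1cc(-c2nc3s[cH:22][c:24](-[c:21]4[cH:20]cc(Cl)c[c:23]4[Cl:19])[n:17]3n2)c(Cl)cc1Cl`. Begin on the benzene ring that carries fluorine and chlorine, and step across to a triazole fused to a thiazole, the pair sharing N17. Pass through the sulfur to C22 and on to C24, where a dichlorophenyl ring is attached through C21-C24. Next to the axis of case C, C23 bears a chlorine, C20 bears a hydrogen, N17 belongs to a fused ring and C22 bears a hydrogen. Going through the plane brings C23 of case C past C22 and C20 past N17. Where C23 of case C passes C22, Cl19···H22 closes to 2.39 Å at the top. At the top the angle between the two ring planes of case C comes to 1°; it is about 40° at the outset and about 40° at the finish.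

Now set the drawings side by side. Each shows the passage of two linked aromatic rings through a common plane. How do the barriers rank? Barriers start from the starting form, in gas-phase electronic energy. The calculation gives a saddle point 24.1 kcal/mol above the start for case A. Case B then takes a climb of 16.5 kcal/mol to the saddle point for case B. The last drawing has a saddle point 2.4 kcal/mol above the start for case C. One starting conformer of each molecule was followed. The end minus the start of case A is 0.3 kcal/mol, too little to call one the lower. One saddle point was found per molecule, and more may exist. The second minimum of case B sits 1.3 kcal/mol above the first. The potential imitates ωB97M-V in def2-TZVPD. End minus start of case C is 0.3 kcal/mol, too little to call one the lower. Ranked by rising barrier: case C, case B, case A. Before you take that order away, look back along each walk you made from the far end of the drawing. These molecules differ in more than the groups next to the axis.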